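The question: for the step `CC[C:7]#[C:8][CH2:5][S:9][CH:4]=[CH2:6]>>CC[C:7]([CH2:6][CH:4]=[S:9])=[C:8]=[CH2:5]`, how high is the barrier, how long are the forming and the breaking bond at the transition state, and where on the path does that transition state stand?

The forecaster could see the structures, the bonds that change, the level and the medium, and it could see no number of the calculation.

The step drawn here, read from left to right, is a propargyl Claisen-type [3,3]-sigmatropic rearrangement to an allene.

In the drawing of `[CH2:6]=[CH:4][S:9][CH2:5][C:8]#[C:7]CC`, sulfur S9 carries two carbon arms. One is the vinyl unit, with C4 doubly bonded to the terminal carbon C6. The other is the propargyl unit, with C5 joined to the alkyne C8-C7, and the ethyl group sits on C7. Set beside `[CH2:5]=[C:8]=[C:7](CC)[CH2:6][CH:4]=[S:9]`, the drawing gives these changes: C6-C7 is a new bond, S9-C5 breaks, C4-S9 rises to a double bond and C6-C4 drops to a single bond. At the propargyl end, C5-C8 rises to a double bond and C8-C7 drops from a triple to a double bond. The product is a thioaldehyde joined to an allene centred on C8. The reacting atoms C6, C4, S9, C5, C8 and C7 make up a ring of six atoms at the transition state.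

The forecaster reasoned that all of this should happen in one cyclic event. The forecaster reasoned that the long bonds of sulfur should leave the ring loose. The forecaster judged that the carbon-sulfur bond being broken should be weak next to a carbon-oxygen bond, and it reasoned that this should make stretching it cheaper. The forecaster also expected the new carbon-sulfur double bond to be weak, so the step as a whole should gain little. From that balance the forecaster concluded that the transition state should be central. A linear alkyne would have to bend toward the cumulated geometry, and the forecaster expected this to raise the barrier somewhat against an allyl partner. The forecaster expected the barrier to sit slightly below that of an oxygen analog because the sulfur bond should be easier to stretch. The forecaster pictured the forming bond as partially made, and it pictured the breaking bond as stretched beyond its normal length.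

The optimised structure of the transition state has a single imaginary frequency of 411i cm-1. Take the new bond across the ring. The transition state has a C6-C7 distance of 2.09 Å at the transition state. The forecast of 2.25 Å for C6-C7 is 0.16 Å longer than the calculated value. The same bond ends with a C6-C7 distance of 1.52 Å at the product end of the path.

Now the bond from sulfur to the propargyl carbon, the one that has to open. The path starts from an S9-C5 distance of 1.85 Å at the reactant end of the path. Across the ring, the transition state has an S9-C5 distance of 2.30 Å at the transition state. The forecast of 2.45 Å for S9-C5 is 0.15 Å longer than the calculated value and counts as a hit. Turning to the vibration itself, of the stretching of the two forming and breaking bonds in the imaginary mode, C6-C7 makes up 70%.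

Where the structure stands on the path is a matter of bond orders. By bond order is meant the Wiberg bond order in the IAO basis, by charge the IAO charge, at B3LYP-D3(BJ)/def2-SVP. For the two bonds just treated, the calculation has a bond order of 0.40 for C6-C7 at the transition state and a bond order of 0.48 for S9-C5. The vinyl end of the ring shows a bond order of 1.50 for C6-C4 and a bond order of 1.40 for C4-S9. The propargyl end shows a bond order of 1.46 for C5-C8 and a bond order of 2.31 for C8-C7. Measured between the two ends of the path, C6-C7 stands at 40% of its change in bond order, and S9-C5 stands at 50% of its change in bond order. On average the two forming and breaking bonds stand at 45% of their change in bond order. The blind forecast that the transition state would be central holds: the saddle point is central.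

Charges on the atoms of the ring come next. Sulfur carries 0.16 e on S9 at the reactant end of the path, and then -0.01 e on S9 at the transition state. The terminal vinyl carbon has -0.31 e on C6 at the reactant end of the path, and then -0.24 e on C6 at the transition state.

What remains is the energy of the step. Here the level is ωB97M-V/def2-TZVP//B3LYP-D3(BJ)/def2-SVP in the gas phase, energies are told in electronic energy and a barrier is measured from the minimum at the reactant end of the path, save where something else is named. The step as a whole comes with a -4.1 kcal/mol reaction energy at ωB97M-V/def2-TZVP//B3LYP-D3(BJ)/def2-SVP in the gas phase, in electronic energy, between the minima at the two ends of the path. Two media can be set beside the gas phase. Going from the gas phase to the SMD (solvation model based on density) continuum model of toluene at B3LYP-D3(BJ)/def2-SVP, in electronic energy, moves the barrier, counted from the minimum at the reactant end of the path, by 0.2 kcal/mol: the two values count as about the same. Going from the gas phase to the SMD (solvation model based on density) continuum model of acetonitrile at B3LYP-D3(BJ)/def2-SVP, in electronic energy, moves the barrier, counted from the minimum at the reactant end of the path, by 0.6 kcal/mol: the two values count as about the same. The choice of functional and basis set is the other check on the climb. Keeping the structures of the saddle point and of the minima on both sides as B3LYP-D3(BJ)/def2-SVP gave them, the barrier in electronic energy above the minimum at the reactant end of the path in the gas phase is 21.0 kcal/mol at B3LYP-D3(BJ)/def2-SVP, 21.4 kcal/mol at B3LYP/6-31G(d), 26.4 kcal/mol at ωB97X-D/6-311+G(d,p), 27.6 kcal/mol at ωB97X-D/def2-TZVP and 27.1 kcal/mol at ωB97M-V/def2-TZVP. The blind forecast of 29.0 kcal/mol for the barrier in electronic energy above the minimum at the reactant end of the path at ωB97M-V/def2-TZVP//B3LYP-D3(BJ)/def2-SVP in the gas phase lies 1.9 kcal/mol over the calculated value and counts as a hit.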